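Start with what you can read off the drawing: `[H]/[N:7]=[N:1]/C(C)C[CH:2]([NH2:4])[CH3:8]>>[H]/[N:4]=[CH:2]\CC(C)[N:1]([NH2:7])[CH3:8]`. On the left, C2 carries the amino nitrogen N4, the methyl carbon C8 and one hydrogen. H4 is one of the two hydrogens on N4. A methylene group links C2 to a carbon bearing a methyl group, and that carbon carries N1. N1 is double-bonded to N7, and N7 has one hydrogen of its own.

What must change? Two bonds form, N7-H4 and C8-N1. Two bonds break, N4-H4 and C2-C8. C2-N4 rises to a double bond, and N1-N7 drops to a single bond. So C8 passes from C2 to N1, and H4 passes from N4 to N7. At the transition state the reacting atoms form a ring of six atoms.

What should you expect from this? The forecaster reasoned that a saturated carbon-carbon bond would be costly to break. It expected no help for the moving methyl group, which would have no lone pair or pi system to stabilise a bridging position. It thought the amine lone pair would help only modestly. The forecaster reasoned that the heavy-atom shift would be the driving event. The proton should be relayed only afterwards, to quench the charge on nitrogen. It expected C8-N1 to change ahead of N4-H4, and the path should run in two stages through a single transition state. The forecaster concluded that the transition state would be late. A strong carbon-carbon bond should be largely broken there, and the new carbon-nitrogen bond should be substantially formed.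

Now walk the path. Barriers are counted from the minimum at the reactant end of the path; unless something else is named they are given in electronic energy, in the gas phase, at B3LYP-D3(BJ)/def2-SVP. Bond orders are Wiberg bond orders in the IAO basis. Keep your eye on H4, between N4 and N7: at 24% of the stretch of the path in which the bonds change the electronic energy at B3LYP-D3(BJ)/def2-SVP in the gas phase is 60.6 kcal/mol above the minimum at the reactant end of the path, with N7-H4 at 1.59 Å (bond order 0.16), C8-N1 at 2.38 Å (0.07), N4-H4 at 1.04 Å (0.76), C2-C8 at 1.99 Å (0.86).

Where does the transition state lie? The transition state comes at 42% of the stretch of the path in which the bonds change. How high is that saddle? The calculation gives a barrier in electronic energy above the minimum at the reactant end of the path at ωB97M-V/def2-TZVP//B3LYP-D3(BJ)/def2-SVP in the gas phase that comes to 96.2 kcal/mol. Beside it stands a barrier in electronic energy above the minimum at the reactant end of the path at B3LYP-D3(BJ)/def2-SVP in the gas phase that comes to 85.8 kcal/mol. The blind forecast of 60.0 kcal/mol for the barrier in electronic energy above the minimum at the reactant end of the path at B3LYP-D3(BJ)/def2-SVP in the gas phase was 25.8 kcal/mol too low. The blind forecast that the transition state would be late does not hold: the four forming and breaking bonds have made 59% of their change in bond order at the transition state, on average: by that measure (under 40% early, over 60% late) it is central; where it lies on the way, in per cent of the stretch, is another measure.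

Do the bonds change together or one after the other? The blind forecast that the path would run in two stages does not hold: along the path the bonds change in one stage. On the sequence of the two bonds, the forecast that C8-N1 would change before N4-H4 along the path does not hold: along the path N4-H4 changes before C8-N1. Put numbers on that pair: N4-H4 reaches half of its change at 34% of the stretch of the path in which the bonds change, and C8-N1 reaches half of its change at 52% of that stretch.

Then turn to C8, between C2 and N1: at 97% of the stretch of the path in which the bonds change the electronic energy at B3LYP-D3(BJ)/def2-SVP in the gas phase is 43.3 kcal/mol above the minimum at the reactant end of the path, with N7-H4 at 1.03 Å (bond order 0.88), C8-N1 at 1.77 Å (0.90), N4-H4 at 1.98 Å (0.04), C2-C8 at 2.52 Å (0.03). The point at 97% of that stretch is not the path's end: its energy stands 37.0 kcal/mol above the minimum at the product end of the path. The calculation finds a 6.3 kcal/mol reaction energy in electronic energy between the minima at the two ends of the path at B3LYP-D3(BJ)/def2-SVP in the gas phase.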